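`C[CH-:4][S@@+:8](C)[C:9](C)(C)[CH3:6]>>C[CH2:4][S:8]C.C[C:9](C)=[CH2:6]`

`C[S@+:8]([CH-:4]c1ccco1)[C:9](C)(C)[CH3:6]>>C[S:8][CH2:4]c1ccco1.C[C:9](C)=[CH2:6]`

Read from left to right, both reactions drawn here are of one class: each is an alpha',beta elimination of a free sulfonium ylide over five centres, the ylide carbon taking the beta hydrogen, giving an alkene and a sulfide.

In both reactions the reacting core is the same. A sulfur atom, S8, carries the formal positive charge and is bonded to three carbons: a methyl carbon that takes no part in the change, the quaternary carbon C9 of a tert-butyl group, and the ylide carbon C4, which carries the formal negative charge. C6 is one of the three methyl carbons of the tert-butyl group, and H6 is one of the hydrogens on C6. In the methyl member and the 2-furyl member alike, the H6-C4 bond forms, and the H6-C6 and C9-S8 bonds break. C6-C9 rises to a double bond. The one group that is changed sits directly on C4, an atom that gains a bond: a methyl group in the methyl member, and a furan ring attached through the ring carbon next to its oxygen in the 2-furyl member. C4 also carries one hydrogen in each reactant. Isobutene is the alkene from both members. The sulfide is ethyl methyl sulfide from the methyl member; from the 2-furyl member it is a sulfide in which S8 joins the methyl group to a methylene carbon, C4, on the furan ring.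

Either member's barrier starts from the reactant at its lowest located minimum; both kinds of energy are computed on one set of geometries, optimised at B3LYP-D3(BJ)/def2-SVP, with the harmonic frequencies from there; the numbers compared are barriers at B3LYP-D3(BJ)/def2-SVP in the gas phase; at 1.0 kcal/mol or less a gap counts as too close to call; the free energies are for 298.15 K, each molecule taken as an ideal gas at 1 atm. In electronic energy the barrier is 9.4 kcal/mol for the methyl member and 14.1 kcal/mol for the 2-furyl member; the methyl member's is the lower by 4.7 kcal/mol. The barriers in free energy are 7.2 kcal/mol for the methyl member and 11.5 kcal/mol for the 2-furyl member; the methyl member's is the lower by 4.3 kcal/mol. The change from electronic energy to free energy moves the methyl member's barrier by -2.2 kcal/mol and the 2-furyl member's by -2.6 kcal/mol; the gap between the two, counted as the 2-furyl member's barrier less the methyl member's, changes from +4.7 kcal/mol to +4.3 kcal/mol, by 0.4 kcal/mol. Taking the counted pairs of the class together, 51 pairs of 49 reactions, barriers move by 2.2 kcal/mol in the median, gaps by 0.3 kcal/mol, each taken without its sign; in eight of ten pairs the gap moves by 0.7 kcal/mol at most; taken over the 17 pairs whose gap is called in electronic energy: the same order in free energy in 13, the other order in none, too close to call in 4; this pair is one of those counted. Turning to a further pair of the class, the gap in electronic energy carries over to free energy as it is, within 0.7 kcal/mol in eight cases of ten; against a gap's 0.3 kcal/mol, a barrier's own median move is 2.2 kcal/mol: twice as much or more; these numbers are on the change of the kind of energy alone, not on how true the harmonic treatment is. This pair's own move of the gap, 0.4 kcal/mol, lies within the 0.7 kcal/mol that covers eight cases of ten; the methyl member has the lower barrier in electronic energy and in free energy alike: the order holds.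

How often such an estimate holds was counted on some computed cases of the class; for further cases it may hold less often.

On the same geometries the more reliable ωB97M-V/def2-TZVP gives electronic barriers of 18.9 kcal/mol for the methyl member and 23.7 kcal/mol for the 2-furyl member.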